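Notes on this one, straight from the drawing: `Clc1ccccc1C[S:1][O:3][CH2:4][C:7]#[CH:2]>>Clc1ccccc1C[S@@:1]([CH:2]=[C:7]=[CH2:4])=[O:3]`. On the left, S1 has two neighbours: O3 and a methylene group that leads to a benzene ring, with a chlorine on the ring carbon next to the one holding that methylene. O3 is joined to C4, a second methylene carbon. C4 stands on C7, the inner carbon of a carbon-carbon triple bond, and C2 is the outer end of that triple bond, carrying one hydrogen. The aromatic ring with its chlorine is attached at S1 through its methylene group, and the triple bond sits at the far end of the chain from that side.

At the reacting atoms, C2-S1 forms and C4-O3 breaks in the same step, and at the transition state S1, O3, C4, C7 and C2 make up a ring of five atoms. New in the product: O3-S1 rises to a double bond, C7-C4 rises to a double bond and C2-C7 drops to a double bond. C7 now stands between two double bonds, C4 is a terminal methylene, C2 bears S1 and its hydrogen, and S1 is drawn as a stereocentre.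

The numbers of 38 reactions of our own computing, each, as drawn, a [2,3]-sigmatropic rearrangement of a propargylic sulfenate to an allenyl sulfoxide, stand together on a card (a summary in numbers, counted over reactions of one class) of this reaction's class; without exception they start from a prop-2-ynyl sulfenate whose sulfur stands on a CH2 group. All energies here are electronic, at ωB97M-V/def2-TZVP//B3LYP-D3(BJ)/def2-SVP in the gas phase, and a barrier is measured from the minimum at the reactant end of the path. From 22.3 kcal/mol to 24.0 kcal/mol run the middle eight tenths of the card's barriers; the median of all is 23.1 kcal/mol. Tried on its own members, each left out in turn, the median of the others misses the calculated barrier by 0.5 kcal/mol on the mean; 100% of these estimates lie within two kcal/mol. Made without this reaction, the estimate is 23.1 kcal/mol. Computed for this reaction itself, the barrier is 23.4 kcal/mol. Held against the range that eight in ten of the card's barriers fill, this barrier lies inside it. By 0.3 kcal/mol the estimate is too low: a miss smaller than the card's mean error, 0.5 kcal/mol. At the saddle point, C2-S1 spans 2.27 Å to 2.37 Å over the card's middle eight tenths, is estimated at 2.31 Å and calculated at 2.37 Å; C4-O3 spans 1.83 Å to 1.94 Å over the card's middle eight tenths, is estimated at 1.87 Å and calculated at 1.90 Å.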